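The question is how high the barrier of the step `C1CC12[CH:3]=[CH:4][CH:8]=[CH:2]2.FC[CH:1]=[O:7]>>FC[C@@H:1]1[C@H:3]2C3(CC3)[C@H:2]([CH:8]=[CH:4]2)[O:7]1` stands and what its transition state looks like. The forecaster could see the two structures, the bonds that change, the level, the medium and what was asked; it could see no number of the calculation. The step drawn here, read from left to right, is a hetero-Diels-Alder reaction of a diene with a heterodienophile. Partner A is `[CH:4]1=[CH:3]C2([CH:2]=[CH:8]1)CC2`, which bears C2, C3, C4 and C8, and partner B is `[O:7]=[CH:1]CF`, which bears C1 and O7.

Read from the drawing, partner A is a five-membered carbon ring with one double bond between C3 and C4 and another between C8 and C2. Its fifth ring atom is a spiro carbon joined to both C3 and C2, and that carbon also belongs to a three-membered ring. Partner B is an aldehyde whose carbonyl carbon C1 carries a fluoromethyl group and whose oxygen is O7. Two bonds form: C3-C1 closes between one end of the diene and the carbonyl carbon, and C2-O7 closes between the other end and the oxygen. C4-C8 rises to a double bond. C3-C4 drops to a single bond, and C8-C2 drops to a single bond. C1-O7 drops to a single bond as well. In the product a new six-membered ring holds C1, C3, C4, C8, C2 and O7, and the spiro carbon bridges C3 and C2 while keeping its three-membered ring.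

From these structures the forecaster reasoned toward a barrier. It thought the carbonyl would be a poor partner for a diene. The forecaster argued that the carbon end of the carbonyl should be electrophilic and that the oxygen end should not be. It reasoned that the fluoromethyl group would make C1 more electrophilic, but it thought the effect would be small since the group could not conjugate. The forecaster argued that the spiro ring would lock the diene in its reactive form, and it reasoned that this would help a little. The forecaster assumed that joining two molecules would carry an entropic penalty. From these points the forecaster inferred a value for the free energy barrier.

The same reading was meant to settle the geometry. The forecaster expected the electron-rich diene end at C3 to attack the electrophilic C1. It reasoned that C3-C1 should be the more advanced bond at the transition state, and it expected C2-O7 to lag and to be much longer. The forecaster judged that such a pair of lengths would put the transition state roughly midway along the path, and it concluded that the transition state would be central.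

Now the calculated structure. The optimised structure has C3-C1 measuring 1.92 Å at the transition state, with C3-C1 measuring 1.57 Å at the product end of the path. The blind forecast of 2.08 Å for C3-C1 at the transition state was 0.16 Å too long. For the carbon-oxygen contact it has C2-O7 measuring 2.09 Å, with C2-O7 measuring 1.46 Å at the product end of the path. The blind forecast of 2.35 Å for C2-O7 at the transition state was 0.26 Å too long.

How far have the bonds come at this point? The charges are IAO charges and the bond orders are of Wiberg's kind, in the IAO basis, at B3LYP-D3(BJ)/def2-SVP. The forming pair shows C3-C1 with a bond order of 0.54 at the transition state and C2-O7 with a bond order of 0.33. The ring bonds of partner A carry C4-C8 with a bond order of 1.48, C3-C4 with a bond order of 1.29 and C8-C2 with a bond order of 1.39. The carbonyl bond of partner B carries C1-O7 with a bond order of 1.37. C3-C1 has covered 56% of the way to its product bond order, and C2-O7 has covered 36% of the way to its product bond order. On average the two forming bonds stand at 46% of their change in bond order. At the transition state, C2-O7 is less advanced than C3-C1. Along the path the bonds change in one stage. The blind forecast that the transition state would be central holds: this is a central transition state.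

Charge passes between the partners: partner A has given up 0.29 e of charge at the transition state, and partner B has taken up 0.29 e of charge at the transition state. On the frontier orbitals, the gap from the HOMO of partner A to the LUMO of partner B at B3LYP-D3(BJ)/def2-SVP, 4.5 eV, is smaller than the gap from the HOMO of partner B to the LUMO of partner A at B3LYP-D3(BJ)/def2-SVP, 6.8 eV.

The energies remain. Here the level is M06-2X/def2-TZVP//B3LYP-D3(BJ)/def2-SVP in the gas phase, energies are told in free energy (harmonic, 1 M) and a barrier is measured from the separated molecules, save where something else is named. The step carries a reaction energy of 7.4 kcal/mol at M06-2X/def2-TZVP//B3LYP-D3(BJ)/def2-SVP in the gas phase, in free energy (harmonic, 1 M), between the separate, relaxed molecules of the two sides. The calculation gives a 33.3 kcal/mol barrier at M06-2X/def2-TZVP//B3LYP-D3(BJ)/def2-SVP in the gas phase, in free energy (harmonic, 1 M), above the separated molecules. The blind forecast of 27.5 kcal/mol for the barrier in free energy (harmonic, 1 M) above the separated molecules at M06-2X/def2-TZVP//B3LYP-D3(BJ)/def2-SVP in the gas phase was 5.8 kcal/mol too low.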